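A: The drawn structures come first: `[CH2:8]([c:9]1ccc(C(Nc2ccc(cc2)-c2ccccc2)=O)s1)n1nc(cc1C)C.[N:7]1(C(=O)c2c(C1=O)cccc2)[O:5]>>c1(-c2ccc(cc2)NC(c2s[c:9](cc2)[CH:8]n2nc(cc2C)C)=O)ccccc1.[OH:5][N:7]1C(=O)c2ccccc2C1=O`.

B: What can be read off them?

A: On the left, C8 carries H8 and is bonded to a pyrazole nitrogen and to C9 of the thiophene ring. O5 of the phthalimide oxyl sits on N7. On the right, C8-H8 is broken and H8-O5 is a new bond.

As drawn, the step is a hydrogen atom transfer to the phthalimide N-oxyl radical.

B: What would somebody reason from the structures alone?

A: The forecaster had the drawings, the bonds that change, the method and the questions, but no number. The forecaster reasoned that C8 was doubly activated. It argued that the radical left behind would spread into the thiophene through C9 and that the pyrazole nitrogen would add some lone-pair stabilisation. It reasoned that the amide would extend the delocalisation slightly and would mildly reduce the polar help from the electrophilic oxyl. The forecaster expected the carbon-hydrogen bond to be somewhat weaker than the oxygen-hydrogen bond being formed, so the step should be modestly exothermic.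

B: And the barrier?

A: The forecaster judged the oxyl to be rather stabilised and moderately reactive. It reasoned that losing the stretching zero-point energy would lower the barrier and that tightening the partners into an ordered, nearly linear arrangement would cost free energy. It concluded that these two effects should roughly offset each other or give a small net increase.

B: What geometry would go with that?

A: The forecaster pictured H8 close to central between C8 and O5, slightly early because of the exothermicity.

B: Then the calculation. What are the terms?

A: For the energies, gas-phase free energy (298 K and 1 atm, Grimme's treatment of low modes) is meant, measured from the complex of both partners. The neural network potential OrbMol v2 produced both geometries and energies. The potential aims to copy ωB97M-V with def2-TZVPD. A small network taught on like steps at the potential's target DFT level adjusted the electronic energies and left the geometries unchanged.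

B: What separates the two sides?

A: The computation returns a -2.9 kcal/mol reaction energy, between the path's two minima, the products staying together as one complex.

B: How high does the barrier lie?

A: This step has a barrier that comes to 17.4 kcal/mol. The blind guess of 11.0 kcal/mol for the barrier was 6.4 kcal/mol too low. One conformer and arrangement of the partners was followed, and a lower one may exist.

B: What of the bond from C8 to the thiophene?

A: The optimised structures show a C8-C9 length of 1.50 Å at the reactant end of the path, C8-C9 measuring 1.46 Å at the saddle and C8-C9 measuring 1.39 Å in the path's last minimum.

B: And the bond from the oxyl oxygen to its nitrogen?

A: Here the computed geometries have N7-O5 at 1.25 Å at the reactant end of the path, N7-O5 measuring 1.31 Å in the transition structure and N7-O5 measuring 1.36 Å in the path's last minimum.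

B: Now the bond that breaks.

A: The reactant has C8-H8 at 1.09 Å at the start of the path, and the saddle point shows a C8-H8 distance of 1.27 Å in the transition state. The guess of 1.27 Å for C8-H8 proved right to the printed digit.

B: And the bond that forms?

A: The product has H8-O5 measuring 0.97 Å at the path's end, and the saddle point shows H8-O5 of length 1.29 Å in the transition state. The forecast of 1.23 Å for H8-O5 lay 0.06 Å too short. The correction enters the electronic energy only, and the thermal terms are the potential's own.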